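In `[CH:4]#[N+:9][CH2-:5].C[C:2](CF)=[O:3]>>C[C@:2]1(CF)[CH:4]=[N:9][CH2:5][O:3]1`, the carbonyl carbon C2 carries a methyl group and a fluoromethyl group beside O3, and the fluorine stands one carbon away from C2. In the other molecule, C4 bears one hydrogen and is triply bonded to the positively charged N9, while C5 is a methylene end with a formal negative charge.

As drawn, from left to right, this step is a 1,3-dipolar cycloaddition of a nitrile ylide to a carbonyl group.

Partner A is `[CH:4]#[N+:9][CH2-:5]`, which bears C4, C5 and N9, and partner B is `C[C:2](=[O:3])CF`, which bears C2 and O3. The bonds C4-C2 and C5-O3 form in the same step, and C2-O3 drops to a single bond. C4 keeps its hydrogen and ends up doubly bonded to N9, C5 ends between N9 and O3, and C2 becomes a ring carbon bearing both of its groups. The product is a five-membered ring that holds one oxygen and one nitrogen.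

Do the two new bonds come at one pace, and what does the path look like between the two ends? The path has a single stage. The optimised saddle point has 2.08 Å for C4-C2 and 2.44 Å for C5-O3 at the transition state. In the product ring the same pairs have a C4-C2 distance of 1.52 Å at the product end of the path and a C5-O3 distance of 1.43 Å.

The charges are IAO charges and the bond orders are of Wiberg's kind, in the IAO basis, at B3LYP-D3(BJ)/def2-SVP. Which new bond has come further? C4-C2 stands at 39% of its change in bond order at the transition state, and C5-O3 stands at 17% of its change in bond order. Along the path C5-O3 lags behind C4-C2. Among the bonds already present, the saddle point has C2-O3 with a bond order of 1.56 at the transition state and N9-C5 with a bond order of 1.58. Taking the whole path into view, the saddle point is early.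

Which partner gives up electrons on the way there? Partner A has given up 0.29 e of charge at the transition state, and partner B has taken up 0.29 e of charge at the transition state.

What follows is enthalpy at ωB97M-V/def2-TZVP on geometries from B3LYP-D3(BJ)/def2-SVP in the gas phase, with each barrier counted from the separated molecules, wherever nothing else is named. What does it cost to bend each partner into shape? In the calculation, the electronic distortion energy of partner A at B3LYP-D3(BJ)/def2-SVP in the gas phase, 10.5 kcal/mol, and that of partner B, 10.1 kcal/mol, are about the same. Set against that cost stands an electronic interaction energy of -20.3 kcal/mol between the two distorted partners at the transition state at B3LYP-D3(BJ)/def2-SVP in the gas phase.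

How high is the barrier, then? The calculation gives a barrier of 2.9 kcal/mol in enthalpy above the separated molecules at ωB97M-V/def2-TZVP//B3LYP-D3(BJ)/def2-SVP in the gas phase. Where does the step end? The computed end point is a -54.2 kcal/mol reaction energy in enthalpy between the separate, relaxed molecules of the two sides at ωB97M-V/def2-TZVP//B3LYP-D3(BJ)/def2-SVP in the gas phase.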